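On seeing `C=[N+:6]1[C@@H:7](O)[C@:5]2(N)[CH-:8][C@H:2]12`, the forecaster thought of two small fused rings carrying opposite formal charges. As drawn, a four-membered ring holds N6, C7, C5 and C2, and a three-membered ring holds C5, C8 and C2. N6 bears the positive formal charge, C8 the negative one. In the product `C=[N:6]/[CH:2]=[CH:8]/[C:5](N)=[CH:7]/O` both rings are gone and no formal charge is left: C5-C2 breaks and C7-N6 breaks, and an open chain remains.

The forecaster reasoned that the lone pair on C8 would feed into the neighbouring ring bond. It reasoned that the positive nitrogen would take up the electrons. The hydroxyl group on C7 was expected to cushion positive character arising there as the bond to nitrogen stretched. The amino group on C5 was expected to steady the carbon next to it. Opening two rings and cancelling two charges should, the forecaster argued, release much energy, and such a step should have a low barrier. From the same reasoning the forecaster expected a transition state close to the reactant. It also expected both ring bonds to be stretched there, with the bond shared by the two rings expected to be the shorter.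

What has to be known before any of this can be weighed? The geometry comes before the energy, and the starting lengths come before the saddle point. The optimised structure has C7-N6 measuring 1.51 Å at the reactant end of the path and C5-C2 measuring 1.55 Å.

How long is the bond to nitrogen at the top of the path? There the calculation finds C7-N6 measuring 1.99 Å at the transition state. On this distance, the forecast of 1.90 Å for C7-N6 is 0.09 Å shorter than the calculated value and counts as a hit.

And the bond shared by the two rings? The saddle point shows C5-C2 measuring 1.56 Å. The forecast of 1.75 Å for C5-C2 is 0.19 Å longer than the calculated value.

Is the stationary point a true saddle point, and what moves in it? It carries a single imaginary frequency of 386i cm-1. Within that motion, of the stretching of the two breaking bonds in the imaginary mode, C7-N6 makes up 97%.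

A length alone does not tell how much bonding remains, and a second gauge is needed. A word on definitions: charges are IAO charges and bond orders are Wiberg bond orders in the IAO basis, at B3LYP-D3(BJ)/def2-SVP. By that gauge, C7-N6 has made 53% of its change in bond order at the transition state, while C5-C2 has made 8% of its change in bond order. Where do the electrons go meanwhile? Nitrogen carries a charge of -0.01 e on N6 at the reactant end of the path and a charge of -0.17 e on N6 at the transition state.

How high is the climb? The convention has to be fixed beforehand: what follows is electronic energy at ωB97M-V/def2-TZVP on geometries from B3LYP-D3(BJ)/def2-SVP in the gas phase wherever nothing else is named, with each barrier counted from the minimum at the reactant end of the path. The step ends with a reaction energy in electronic energy between the minima at the two ends of the path at ωB97M-V/def2-TZVP//B3LYP-D3(BJ)/def2-SVP in the gas phase that comes to -78.9 kcal/mol. Getting there takes a barrier in electronic energy above the minimum at the reactant end of the path at ωB97M-V/def2-TZVP//B3LYP-D3(BJ)/def2-SVP in the gas phase that comes to 16.8 kcal/mol. For this height, the blind forecast of 7.0 kcal/mol for the barrier in electronic energy above the minimum at the reactant end of the path at ωB97M-V/def2-TZVP//B3LYP-D3(BJ)/def2-SVP in the gas phase lies 9.8 kcal/mol under the calculated value.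

What remains is the place of the saddle point along the path. The bond orders give a count: on average the two breaking bonds stand at 31% of their change in bond order at the transition state. As to position, the blind forecast that the transition state would be early holds: this is an early transition state.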